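`Cl[C:7]1=[CH:5]C[CH:2]=[CH:8]1.C[CH:6]=[O:9]`

Look with me at the two reactions as drawn. In both, the diene `Cl[C:7]1=[CH:5]C[CH:2]=[CH:8]1` meets an aldehyde, and the one thing you change is the group on C6, the aldehyde carbon: methyl in `C[CH:6]=[O:9]`, trifluoromethyl in `[O:9]=[CH:6]C(F)(F)F`. Where does that group sit relative to the reacting atoms? Directly on one of them. C6 gains a bond to C5, and its neighbour O9 gains a bond to C2, so two bonds form, C5-C6 and C2-O9. C7-C8 rises to a double bond, while C5-C7, C8-C2 and C6-O9 each drop to a single bond. The chlorine sits on C7, next to C5, in both members. In both, the reacting atoms form a ring of six atoms at the transition state, on the endo path.

What would you expect from the structures alone? The forecaster reasoned that the empty orbital of the carbonyl would govern this reaction. It expected the methyl group on C6 to push density into the carbonyl and raise that orbital. The trifluoromethyl group should do the opposite, pulling density through its three fluorines and lowering the orbital. That should make C6 a much better acceptor toward C5. The forecaster concluded that the trifluoromethyl member would have the lower barrier. It guessed a definite width for the gap as well.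

What follows is electronic energy at ωB97M-V/def2-TZVP on geometries from B3LYP-D3(BJ)/def2-SVP in the gas phase wherever nothing else is named, with each barrier counted from the separated molecules. The blind forecast that the trifluoromethyl member would have the lower barrier holds: the barrier in electronic energy above the separated molecules at ωB97M-V/def2-TZVP//B3LYP-D3(BJ)/def2-SVP in the gas phase for the trifluoromethyl member, 10.9 kcal/mol, is lower than that for the methyl member, 20.2 kcal/mol. On the width of the gap, the blind forecast of 6.0 kcal/mol for the gap by which the trifluoromethyl member would lie below the other, both barriers taken in electronic energy above the separated molecules at ωB97M-V/def2-TZVP//B3LYP-D3(BJ)/def2-SVP in the gas phase, came out 3.3 kcal/mol too small. How do the two members stand, then, from one to the other? The barrier in electronic energy above the separated molecules at ωB97M-V/def2-TZVP//B3LYP-D3(BJ)/def2-SVP in the gas phase of the trifluoromethyl member lies 9.3 kcal/mol below that of the methyl member.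

Now step inside the transition states, one bond at a time. By bond order is meant the Wiberg bond order in the IAO basis, by charge the IAO charge, at B3LYP-D3(BJ)/def2-SVP. You changed the group on C6. The bond to ask about next is C5-C6, the one that closes at that atom. The two members are about the same in the share of its change in bond order that C5-C6 has made, the charge on C5, the charge on C2 and the charge on O9, all at the transition state. Then comes the other new bond, C2-O9, at the oxygen end of the carbonyl. The share of its change in bond order that C2-O9 has made at the transition state of the methyl member, 37%, is larger than that at the transition state of the trifluoromethyl member, 29%.

How do the two forming bonds stand against each other inside one member? At the transition state of the methyl member, C5-C6 is further along than C2-O9, and C5-C6 is further along than C2-O9 at the transition state of the trifluoromethyl member. The transition state is central in both members.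

And the atom that carries the group? The charge on C6 at the transition state of the methyl member, 0.16 e, is more positive than that at the transition state of the trifluoromethyl member, 0.11 e.

Where does the step end? The reaction energy in electronic energy between the separate, relaxed molecules of the two sides at ωB97M-V/def2-TZVP//B3LYP-D3(BJ)/def2-SVP in the gas phase for the trifluoromethyl member, -19.9 kcal/mol, is lower than that for the methyl member, -12.0 kcal/mol.

One last look at the barriers: the barrier in electronic energy above the separated molecules at B3LYP-D3(BJ)/def2-SVP in the gas phase for the methyl member, 16.1 kcal/mol, is higher than that for the trifluoromethyl member, 6.1 kcal/mol.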